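`CO[C:7]1=[CH:8][C@H:11]2[O:3][C:1](=O)[C@@H:2]1[C:9](C=O)=[C:6]2C`

Start with the two bridgehead carbons, C2 and C11. C2 carries a hydrogen and the carbonyl carbon C1; its ring neighbours are C7, which bears a methoxy group, and C9, which bears an aldehyde. C11 carries a hydrogen and the ring oxygen O3; its ring neighbours are C8, which bears only a hydrogen, and C6, which bears a methyl group. C1 and O3 are joined to each other and make up the bridge. As drawn, the step is `CO[C:7]1=[CH:8][C@H:11]2[O:3][C:1](=O)[C@@H:2]1[C:9](C=O)=[C:6]2C>>CO[c:7]1[cH:8][cH:11][c:6](C)[c:9](C=O)[cH:2]1.O=[C:1]=[O:3]`. As drawn, from left to right, this step is a retro-Diels-Alder loss of carbon dioxide from the bicyclic adduct of a 2-pyrone and an alkyne. Two bonds must break, C2-C1 and C11-O3. The bridge leaves as carbon dioxide, and the carbon ring left behind is a benzene ring carrying the methoxy, methyl and aldehyde groups.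

The forecaster reasoned that the methoxy group on C7 and the aldehyde on C9 would polarize the diene. It reasoned that this push and pull should ease the loss of the bridge. The forecaster expected the gain of a benzene ring to ease the climb too. The forecaster argued that the new benzene ring and free carbon dioxide should make the step downhill.

So how high is the climb? Some ground rules first: unless something else is named, an energy here is an electronic energy at ωB97M-V/def2-TZVP on geometries from B3LYP-D3(BJ)/def2-SVP in the gas phase, and a barrier is counted from the reactant at its lowest located minimum. On that footing the calculation gives a barrier in electronic energy above the reactant at its lowest located minimum at ωB97M-V/def2-TZVP//B3LYP-D3(BJ)/def2-SVP in the gas phase that comes to 20.6 kcal/mol. The blind forecast of 24.0 kcal/mol for the barrier in electronic energy above the reactant at its lowest located minimum at ωB97M-V/def2-TZVP//B3LYP-D3(BJ)/def2-SVP in the gas phase was 3.4 kcal/mol too high. The minimum at the reactant end of the path is a starting point of its own, and counting from there yields a barrier in electronic energy above the minimum at the reactant end of the path at ωB97M-V/def2-TZVP//B3LYP-D3(BJ)/def2-SVP in the gas phase that comes to 19.6 kcal/mol.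

Now keep the geometries and change the method. Side by side, the barrier in electronic energy above the reactant at its lowest located minimum in the gas phase, always with the saddle point and the minima on both sides as optimised at B3LYP-D3(BJ)/def2-SVP, comes to 15.2 kcal/mol at B3LYP-D3(BJ)/def2-SVP, 13.7 kcal/mol at B3LYP-D3(BJ)/def2-TZVP, 18.9 kcal/mol at ωB97X-D/6-311+G(d,p) and 20.6 kcal/mol at ωB97M-V/def2-TZVP. Against the geometry's own level, going from B3LYP-D3(BJ)/def2-SVP to B3LYP-D3(BJ)/def2-TZVP//B3LYP-D3(BJ)/def2-SVP, in electronic energy in the gas phase, lowers the barrier, counted from the reactant at its lowest located minimum, by 1.5 kcal/mol. In the same comparison, going from B3LYP-D3(BJ)/def2-SVP to ωB97X-D/6-311+G(d,p)//B3LYP-D3(BJ)/def2-SVP, in electronic energy in the gas phase, raises the barrier, counted from the reactant at its lowest located minimum, by 3.7 kcal/mol.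

Last comes the solvent, with two solvents in two continuum models each. For the first solvent, going from the gas phase to a conductor-like polarizable continuum model of acetonitrile at B3LYP-D3(BJ)/def2-SVP, in electronic energy, moves the barrier, counted from the reactant at its lowest located minimum, by 0.9 kcal/mol, which counts as about the same, and going from the gas phase to the SMD (solvation model based on density) continuum model of acetonitrile at B3LYP-D3(BJ)/def2-SVP, in electronic energy, moves the barrier, counted from the reactant at its lowest located minimum, by 0.6 kcal/mol, which counts as about the same. For the second solvent, going from the gas phase to a conductor-like polarizable continuum model of toluene at B3LYP-D3(BJ)/def2-SVP, in electronic energy, moves the barrier, counted from the reactant at its lowest located minimum, by 0.5 kcal/mol, which counts as about the same, and going from the gas phase to the SMD (solvation model based on density) continuum model of toluene at B3LYP-D3(BJ)/def2-SVP, in electronic energy, moves the barrier, counted from the reactant at its lowest located minimum, by 0.4 kcal/mol, which counts as about the same.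

Now for where the step leads. The path ends with a -42.3 kcal/mol reaction energy in electronic energy between the minima at the two ends of the path at ωB97M-V/def2-TZVP//B3LYP-D3(BJ)/def2-SVP in the gas phase. The geometry's own level gives a -47.0 kcal/mol reaction energy in electronic energy between the minima at the two ends of the path at B3LYP-D3(BJ)/def2-SVP in the gas phase. The calculation also has a -38.4 kcal/mol reaction energy in electronic energy between the separate, relaxed molecules of the two sides at ωB97M-V/def2-TZVP//B3LYP-D3(BJ)/def2-SVP in the gas phase. The blind forecast of -52.0 kcal/mol for the reaction energy in electronic energy between the separate, relaxed molecules of the two sides at ωB97M-V/def2-TZVP//B3LYP-D3(BJ)/def2-SVP in the gas phase was 13.6 kcal/mol too low.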